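Which bonds have to be made and which broken is read from the labelled reaction `C[C:6]([N+](=O)[O-])=[CH2:2].C[C:1](=[O:5])[O:9][OH:3]>>C[C@:6]1([N+](=O)[O-])[CH2:2][O:3]1.C[C:1]([OH:5])=[O:9]`. As drawn, from left to right, this step is an epoxidation of an alkene by a peracid (the Prilezhaev reaction). The alkene, `[CH2:2]=[C:6](C)[N+](=O)[O-]`, has its double bond C2-C6 between a methylene end, C2, which bears two hydrogens, and C6, which carries a methyl group and a nitro group and no hydrogen. The nitro group holds the one pair of formal charges in the reaction, positive on its nitrogen and negative on one of its oxygens, and it stands unchanged on both sides of the arrow. The peracid, `C[C:1](=[O:5])[O:9][OH:3]`, is a chain: C1 bears a methyl group, a double bond to O5 and a single bond to O9; O9 is joined to O3, and O3 carries H3. Three bonds form: C2-O3, C6-O3 and H3-O5. Two bonds break: O3-H3 and O3-O9. H3 thus passes from O3 to O5, the carbonyl oxygen of the peracid, and O3 is the one atom that passes from the peracid to the alkene. Three further bonds change their order as drawn: C2-C6 drops to a single bond, C1-O5 drops to a single bond, and O9-C1 rises to a double bond. New in the product `C[C@:6]1([N+](=O)[O-])[CH2:2][O:3]1` is a three-membered ring of C2, C6 and O3, in which C6 is drawn as a stereocentre of one configuration. The second product, `C[C:1](=[O:9])[OH:5]`, is a carboxylic acid with O9 as its carbonyl oxygen and O5 as its hydroxyl oxygen. Both barriers are electronic energies in the gas phase, counted from the separated molecules, on geometries from B3LYP-D3(BJ)/def2-SVP. -3.0 kcal/mol: by so much this step's barrier moves from M06-2X/def2-TZVP, 33.6 kcal/mol, to ωB97M-V/def2-TZVP, 30.6 kcal/mol. That move has a median of -3.9 kcal/mol in its class (176 steps computed alike) and runs from -4.4 kcal/mol to -3.1 kcal/mol in eight of ten: this step lies over the upper end of that span. A next step of this class computed alike: its barrier at M06-2X/def2-TZVP plus the class's median, give or take 0.8 kcal/mol, is what to expect at ωB97M-V/def2-TZVP: it held in eight of ten or more of these steps. For this step the sum is 29.7 kcal/mol and the barrier at ωB97M-V/def2-TZVP 30.6 kcal/mol: 0.9 kcal/mol apart, outside the allowance; taken as it is, the barrier at M06-2X/def2-TZVP misses that at ωB97M-V/def2-TZVP by 3.0 kcal/mol; this step is one of the 176 steps counted.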